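The bonds to be made and broken can be read off `O=[N+]([O-])c1cccc(/[CH:8]=[CH:1]\[O:5][CH2:9][CH:6]=[CH2:4])c1>>O=[N+]([O-])c1cccc([C@H:8]([CH2:4][CH:6]=[CH2:9])[CH:1]=[O:5])c1`: C8-C4 forms and O5-C9 breaks. In the reactant, C8 carries the nitro-substituted benzene ring and is doubly bonded to C1. C1 is bonded to O5, and O5 to C9, the methylene end of an allyl chain that runs through C6 to the terminal carbon C4. Four further bonds change with these. C1-O5 rises to a double bond and C8-C1 drops to a single bond, which leaves C1 as the carbon of an aldehyde group. Along the chain, C9-C6 rises to a double bond and C6-C4 drops to a single bond. The nitro group stands outside all of these changes. As drawn, from left to right, this step is a Claisen-type [3,3]-sigmatropic rearrangement of an allyl vinyl or allyl aryl ether, sulfide or amine.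

The saddle point and the minima on both sides were optimised at B3LYP-D3(BJ)/def2-SVP in the gas phase. At the saddle point the reacting atoms C8, C1, O5, C9, C6 and C4 form a ring of six atoms, and its shape is a boat: the six lie roughly as in the boat form of cyclohexane, not as in its chair form. How high is the barrier to this reorganisation, and what is the reaction energy? And how far do these two numbers differ from level to level on the same structures?

For the energies that come next, unless the sentence names something else, read every energy as electronic energy at B3LYP-D3(BJ)/def2-SVP in the gas phase and every barrier as measured from the reactant at its lowest located minimum. The calculation assigns the step a barrier that comes to 29.8 kcal/mol in electronic energy above the reactant at its lowest located minimum at B3LYP-D3(BJ)/def2-SVP in the gas phase. Its two ends are separated by a reaction energy of -11.3 kcal/mol in electronic energy between the reactant and the product, each at its lowest located minimum at B3LYP-D3(BJ)/def2-SVP in the gas phase.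

Two single points on these structures come next, taken one after the other. In the first, the step has a barrier that comes to 32.1 kcal/mol in electronic energy above the reactant at its lowest located minimum at B3LYP/6-31G(d)//B3LYP-D3(BJ)/def2-SVP in the gas phase, and its two ends are separated by a reaction energy of -10.1 kcal/mol in electronic energy between the reactant and the product, each at its lowest located minimum at B3LYP/6-31G(d)//B3LYP-D3(BJ)/def2-SVP in the gas phase. From B3LYP-D3(BJ)/def2-SVP to B3LYP/6-31G(d)//B3LYP-D3(BJ)/def2-SVP the barrier, counted from the reactant at its lowest located minimum, rises by 2.3 kcal/mol; both barriers are in electronic energy in the gas phase.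

The remaining single point completes the series. The step now has a barrier that comes to 34.9 kcal/mol in electronic energy above the reactant at its lowest located minimum at ωB97X-D/6-311+G(d,p)//B3LYP-D3(BJ)/def2-SVP in the gas phase, and its two ends are separated by a reaction energy of -16.0 kcal/mol in electronic energy between the reactant and the product, each at its lowest located minimum at ωB97X-D/6-311+G(d,p)//B3LYP-D3(BJ)/def2-SVP in the gas phase. From B3LYP-D3(BJ)/def2-SVP to ωB97X-D/6-311+G(d,p)//B3LYP-D3(BJ)/def2-SVP the barrier, counted from the reactant at its lowest located minimum, rises by 5.1 kcal/mol; both barriers are in electronic energy in the gas phase.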